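Seeing these structures, the forecaster thought of a four-centre rearrangement and fragmentation happening in a single move. The reaction in question is `[H]/N=[CH:1]\[CH:5]=[C:2](\C)[O:3]O>>C[C:2]#[CH:5].[H]/N=[CH:1]\[O:3]O`. The reactant `[H]/N=[CH:1]\[CH:5]=[C:2](\C)[O:3]O` has an imine carbon, C1, joined by a single bond to C5. C5 is double-bonded to C2, and C2 carries a methyl group and, through O3, the hydroperoxy group. To reach the products, O3 has to leave C2 and attach to C1. So the C1-O3 bond forms, the C2-O3 bond breaks and the C5-C1 bond breaks as well. What comes away is `[CH:5]#[C:2]C`, in which C2 and C5 share a triple bond. The other fragment is `[H]/N=[CH:1]\[O:3]O`, with the hydroperoxy group now attached to C1. At the transition state the reacting atoms form a ring of four atoms: C1, C5, C2 and O3.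

The forecaster reasoned that an oxygen shift of this kind had no good orbital pathway. It argued that the alkyne was a poor sink next to the conjugated reactant. The barrier should therefore stand above what ordinary six-centre pericyclic steps cost. The forecaster assumed that the methyl group and the imine nitrogen would shift this only modestly. The forecaster judged the step to be strongly uphill because a strong carbon-oxygen single bond and a conjugated carbon-carbon single bond were being given up. A step like that should have a late transition state. Both breaking bonds should be stretched well beyond their normal values. The forecaster expected C5-C1 to end up a little shorter than C2-O3.

Now to what the calculation has to say. What follows is electronic energy at ωB97M-V/def2-TZVP on geometries from B3LYP-D3(BJ)/def2-SVP in the gas phase wherever nothing else is named, with each barrier counted from the minimum at the reactant end of the path. The calculation gives a barrier in electronic energy above the minimum at the reactant end of the path at ωB97M-V/def2-TZVP//B3LYP-D3(BJ)/def2-SVP in the gas phase that comes to 89.4 kcal/mol. The blind forecast of 60.0 kcal/mol for the barrier in electronic energy above the minimum at the reactant end of the path at ωB97M-V/def2-TZVP//B3LYP-D3(BJ)/def2-SVP in the gas phase was 29.4 kcal/mol too low. Next comes a 24.6 kcal/mol reaction energy in electronic energy between the minima at the two ends of the path at ωB97M-V/def2-TZVP//B3LYP-D3(BJ)/def2-SVP in the gas phase.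

The optimised transition state has a single imaginary frequency of 527i cm-1. C5-C1 makes up 42% of the stretching of the three forming and breaking bonds in the imaginary mode, and C1-O3 makes up 33% of the stretching of the three forming and breaking bonds in the imaginary mode. C2-O3 makes up 25% of the stretching of the three forming and breaking bonds in the imaginary mode.

Start with C5-C1, the bond whose loss splits the molecule. The optimised reactant has C5-C1 measuring 1.47 Å at the reactant end of the path, and the transition state has C5-C1 measuring 1.68 Å at the transition state. The forecast of 1.92 Å for C5-C1 was 0.24 Å too long. Then C2-O3, the other bond that breaks. The path opens with C2-O3 measuring 1.37 Å at the reactant end of the path, and the transition state has C2-O3 measuring 2.11 Å at the transition state. The forecast of 2.00 Å for C2-O3 was 0.11 Å too short, which counts as a hit. C1-O3 is the bond that forms. The transition state has C1-O3 measuring 1.59 Å, and the path ends with C1-O3 measuring 1.37 Å at the product end of the path.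

A second way of looking at the same structure uses electron counts. Bond orders are Wiberg bond orders in the IAO basis and charges are IAO charges, at B3LYP-D3(BJ)/def2-SVP. For the carbon receiving the oxygen, the path starts with 0.03 e on C1 at the reactant end of the path, and the transition state has 0.19 e on C1 at the transition state. The travelling oxygen starts with -0.17 e on O3 at the reactant end of the path and carries -0.26 e on O3 at the transition state.

The transition state shows a C1-O3 bond order of 0.67, a C5-C1 bond order of 0.69 and a C2-O3 bond order of 0.24. The carbon pair that ends up triple-bonded has a C2-C5 bond order of 2.16. Put as progress, C1-O3 has made 66% of its change in bond order, and C5-C1 has made 38% of its change in bond order. C2-O3 has made 77% of its change in bond order. The three forming and breaking bonds have made 60% of their change in bond order on average. Along the path C2-O3 changes before C5-C1, and along the path the bonds change in one stage.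

Now the overall look of the transition state. The blind forecast that the transition state would be late holds: the transition state is late.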